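`COC(=O)C[N+:2]([B-:3](F)(F)[CH2:6][CH:8]=[CH2:1])=[CH2:4]>>COC(=O)C[N:2]([B:3](F)F)[CH2:4][CH2:1][CH:8]=[CH2:6]`

`CC(C)C[N+:2]([B-:3](F)(F)[CH2:6][CH:8]=[CH2:1])=[CH2:4]>>CC(C)C[N:2]([B:3](F)F)[CH2:4][CH2:1][CH:8]=[CH2:6]`

Each of the two reactions drawn here, read from left to right, is a transfer of the allyl group from boron to the imine carbon within the adduct of an allylborane with an imine, over a ring of six, giving an aminoborane.

The single change between the two structures is the group on N2: the (methoxycarbonyl)methyl member carries a (methoxycarbonyl)methyl group there, and the isobutyl member carries an isobutyl group. Each group is joined to N2 through a methylene carbon, which leads on to the ester group in the (methoxycarbonyl)methyl member and to a carbon bearing two methyl groups in the isobutyl member. All else in the two reactants is identical. N2 carries a formal positive charge, is double-bonded to the methylene carbon C4 and is single-bonded to B3. B3 carries a formal negative charge, two fluorine atoms and the allyl chain, which runs from C6 through C8 to the terminal carbon C1. In both reactions the new bond C1-C4 forms and C6-B3 breaks. In the same step C8-C6 rises to a double bond, while C1-C8 and N2-C4 each drop to a single bond. The changed group thus stands on N2, an atom directly bonded to C4, where the new bond forms, and to B3, where a bond breaks. In each product, N2 is single-bonded to the unchanged group, to a difluoroboryl boron B3 and to C4, and C4 begins a four-carbon chain ending in the terminal alkene carbon C6.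

For either member a barrier is the height above the reactant at its lowest located minimum; one set of geometries, from B3LYP-D3(BJ)/def2-SVP, serves both levels; a gap is called only where it is larger than 1.0 kcal/mol; the kind of energy and the medium stay the same throughout: electronic energy, in the gas phase.

At B3LYP-D3(BJ)/def2-SVP the calculation gives 4.4 kcal/mol for the (methoxycarbonyl)methyl member and 5.7 kcal/mol for the isobutyl member, a gap of 1.3 kcal/mol with the (methoxycarbonyl)methyl member as the lower.

The barriers at ωB97M-V/def2-TZVP are 7.1 kcal/mol for the (methoxycarbonyl)methyl member and 8.8 kcal/mol for the isobutyl member; the (methoxycarbonyl)methyl member's is the lower by 1.7 kcal/mol.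

With the change of level the (methoxycarbonyl)methyl member's barrier moves by +2.7 kcal/mol and the isobutyl member's by +3.1 kcal/mol; the gap, the isobutyl member's barrier less the (methoxycarbonyl)methyl member's, goes from +1.3 kcal/mol to +1.7 kcal/mol: a move of 0.4 kcal/mol.

Among 213 counted pairs that 158 reactions of the class form, a barrier's move has a median size of 3.8 kcal/mol, a gap's move one of 0.5 kcal/mol, and eight of ten gaps move by no more than 0.9 kcal/mol; of the 136 pairs with a called gap at B3LYP-D3(BJ)/def2-SVP the order is the same at ωB97M-V/def2-TZVP for 130, the other way round for none and too close to call for 6; this pair is among those counted.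

As for a further pair of this class, carry the gap over from B3LYP-D3(BJ)/def2-SVP to ωB97M-V/def2-TZVP unchanged and allow 0.9 kcal/mol, which covers eight cases of ten; the barriers themselves move at least twice as far: 3.8 kcal/mol in the median against 0.5 kcal/mol; the 0.9 kcal/mol comes from the spread of the gaps' moves and says nothing of the error of either level.

Here the gap moves by 0.4 kcal/mol, which is within the allowance of 0.9 kcal/mol; the (methoxycarbonyl)methyl member has the lower barrier at B3LYP-D3(BJ)/def2-SVP and at ωB97M-V/def2-TZVP alike: the order holds.

How often such an estimate holds was counted on some computed cases of the class; for further cases it may hold less often.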